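`C/[N+:4]([CH2-:7])=[CH:5]\C.C/[CH:9]=[CH:3]\OC(F)(F)F`

The one change sits on C3 of the alkene: we write trifluoromethoxy there in `C/C=C\OC(F)(F)F` and cyanomethyl there in `C/C=C\CC#N`, and every other atom stays as it is. Let us draw the whole reaction for the trifluoromethoxy member, with labels on the reacting atoms: `C/[N+:4]([CH2-:7])=[CH:5]\C.C/[CH:9]=[CH:3]\OC(F)(F)F>>C[N:4]1[CH2:7][C@@H:3](OC(F)(F)F)[C@@H:9](C)[C@H:5]1C`. The partner in both members is `[CH2-:7]/[N+:4](C)=[CH:5]/C`, with C7 as its methylene end, N4 in the middle and C5 as the other end, which bears a methyl group. Reading across the arrow, C7 bonds to C3 and C5 bonds to C9, so two bonds form and a five-membered ring closes through N4. C9-C3 drops to a single bond, and C5-N4 drops to a single bond too. So the group we varied stands directly on an atom that gains a new bond, and its neighbour C9 gains the other one.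

That leaves us with open questions on the board. How high is the barrier in each member? How long is each forming bond at the saddle point, and how far has each one come? Where does each reaction end?

A word on our energies: the level is ωB97M-V/def2-TZVP//B3LYP-D3(BJ)/def2-SVP in the gas phase, the energies are given in electronic energy and a barrier is counted from the separated molecules, unless something else is named. Going from one group to the other on C3, from the trifluoromethoxy member to the cyanomethyl member the barrier in electronic energy above the separated molecules at ωB97M-V/def2-TZVP//B3LYP-D3(BJ)/def2-SVP in the gas phase goes down by 2.6 kcal/mol, from -1.8 kcal/mol to -4.4 kcal/mol.

Next we look inside each saddle point. The bond orders are of Wiberg's kind, in the IAO basis, at B3LYP-D3(BJ)/def2-SVP. Where along the path do these saddle points stand? The transition state is early in both members.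

We start at C3, the atom that carries the varied group, and ask about the new bond there. How long is C7-C3 in each member? C7-C3 at the transition state of the cyanomethyl member, 2.52 Å, is longer than that bond at the transition state of the trifluoromethoxy member, 2.46 Å. Then we step over to C9, the neighbour of C3, and to the new bond it makes with C5. C5-C9 at the transition state of the cyanomethyl member, 2.50 Å, is shorter than that bond at the transition state of the trifluoromethoxy member, 2.58 Å.

The lengths inside each member go on the board as well: C7-C3 at the transition state of the trifluoromethoxy member, 2.46 Å, is shorter than C5-C9, 2.58 Å, while C5-C9 at the transition state of the cyanomethyl member, 2.50 Å, and C7-C3, 2.52 Å, are about the same. How far has each of the new bonds come within its own member? At the transition state of the trifluoromethoxy member, C7-C3 and C5-C9 are about equally far along, and C5-C9 and C7-C3 are about equally far along at the transition state of the cyanomethyl member. Set side by side, the two members are about the same in the share of its change in bond order that C5-C9 has made and the share of its change in bond order that C7-C3 has made, all at the transition state.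

Now the product side of the arrow. Both products carry a five-membered ring of N4, C7, C3, C9 and C5, with the varied group still on C3. For the step as a whole, the reaction energy in electronic energy between the separate, relaxed molecules of the two sides at ωB97M-V/def2-TZVP//B3LYP-D3(BJ)/def2-SVP in the gas phase for the trifluoromethoxy member, -77.2 kcal/mol, and that for the cyanomethyl member, -78.0 kcal/mol, are about the same.

One more pair of barriers stands beside the first, from the method that built the geometries. The barrier in electronic energy above the separated molecules at B3LYP-D3(BJ)/def2-SVP in the gas phase for the trifluoromethoxy member, -4.8 kcal/mol, is higher than that for the cyanomethyl member, -7.9 kcal/mol.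

Does the C7-C3 distance go along with the barrier in this pair?

In this pair the lower barrier in electronic energy above the separated molecules at ωB97M-V/def2-TZVP//B3LYP-D3(BJ)/def2-SVP in the gas phase goes with the longer C7-C3 distance at the transition state.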